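`C=[C:4](N)[C:1](=[C:8](N)N)[NH2:3]`

Let us start with the ring in which the bonds change: at the saddle point the reacting atoms C1, C4 and C8 form a ring of three atoms. We draw the reactant `C=[C:4](N)[C:1](=[C:8](N)N)[NH2:3]` on the left of the board and the product `C=[C:4](N)[C:8](N)(N)[C-:1]=[NH2+:3]` on the right, and we read the connections off the drawings.

In the reactant, C4 is the inner carbon of a vinyl unit that also carries an amino group, and it is bonded to C1. C1 carries the amino nitrogen N3 and is doubly bonded to C8, which holds two amino groups. In the product, the same C4 sits on C8. So C8-C4 forms and C1-C4 breaks: the aminovinyl group walks from one carbon to its neighbour. C1-C8 drops to a single bond, and C1-N3 rises to a double bond. As drawn, C1 ends with a formal negative charge and only two neighbours, and N3 ends with a formal positive charge. C8 now has four single bonds.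

That is the step. For the energies we need a convention: the level is B3LYP-D3(BJ)/def2-SVP in the gas phase and the energies are given in electronic energy, unless something else is named; a barrier is counted from the minimum at the reactant end of the path. The geometries come from that level, and the other two levels are single points on those geometries.

Now our questions. How high is the climb to this three-membered arrangement? And how much does that number move when we change the level while keeping the structures?

We take the shifts ahead of the barriers themselves, one level after another. For the first of the two, set against B3LYP-D3(BJ)/def2-SVP, M06-2X/def2-TZVP//B3LYP-D3(BJ)/def2-SVP lowers the barrier, counted from the minimum at the reactant end of the path, by 3.0 kcal/mol, both in electronic energy in the gas phase. For the second, set against B3LYP-D3(BJ)/def2-SVP, ωB97M-V/def2-TZVP//B3LYP-D3(BJ)/def2-SVP lowers the barrier, counted from the minimum at the reactant end of the path, by 3.8 kcal/mol, both in electronic energy in the gas phase.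

Then the barriers, in the same order. At the geometry's own level the calculation gives a 70.0 kcal/mol barrier in electronic energy above the minimum at the reactant end of the path at B3LYP-D3(BJ)/def2-SVP in the gas phase. Next the calculation gives a 67.0 kcal/mol barrier in electronic energy above the minimum at the reactant end of the path at M06-2X/def2-TZVP//B3LYP-D3(BJ)/def2-SVP in the gas phase. For the remaining level it gives a 66.2 kcal/mol barrier in electronic energy above the minimum at the reactant end of the path at ωB97M-V/def2-TZVP//B3LYP-D3(BJ)/def2-SVP in the gas phase.

What does the product end of the path cost? The calculation gives a reaction energy of 43.7 kcal/mol in electronic energy between the minima at the two ends of the path at B3LYP-D3(BJ)/def2-SVP in the gas phase. Going on, it gives a reaction energy of 40.3 kcal/mol in electronic energy between the minima at the two ends of the path at M06-2X/def2-TZVP//B3LYP-D3(BJ)/def2-SVP in the gas phase. And we close the board with a reaction energy of 37.5 kcal/mol in electronic energy between the minima at the two ends of the path at ωB97M-V/def2-TZVP//B3LYP-D3(BJ)/def2-SVP in the gas phase.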